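`CC[C:7]1=[CH:3][C@@H:2](C)[N:4]=[N:5][CH2:9]1`

The question is what stands on each side of this step and which bonds between its labelled atoms are gone or new. As drawn, C2 carries a methyl group and one hydrogen, C9 is a methylene group, and C7, next to C9, carries an ethyl group: `CC[C:7]1=[CH:3][C@@H:2](C)[N:4]=[N:5][CH2:9]1>>CC[C:7](/[CH:3]=[CH:2]/C)=[CH2:9].[N:4]#[N:5]`. As drawn, from left to right, this step is a retro-Diels-Alder loss of dinitrogen from a 3,6-dihydropyridazine to a diene. The reactant `CC[C:7]1=[CH:3][C@@H:2](C)[N:4]=[N:5][CH2:9]1` is a ring of six atoms with two double bonds, one between C3 and C7 and one between N4 and N5. The product side holds two molecules, the open-chain diene `[CH2:9]=[C:7](/[CH:3]=[CH:2]/C)CC` and dinitrogen `[N:4]#[N:5]`. Two bonds break, C2-N4 and C9-N5. C2-C3 rises to a double bond, C7-C9 rises to a double bond, and C3-C7 drops to a single bond. N5-N4 is double in the ring and triple in dinitrogen. The step joins no pair of atoms that was unbonded in the reactant. C2 is a stereocentre in the reactant and a double-bond carbon in the diene, where C2-C3 is drawn trans.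

By reaction energy is meant the difference between the separate, relaxed molecules of the two sides; the geometries come from B3LYP-D3(BJ)/def2-SVP and stay the same at both levels; electronic energies in the gas phase are used throughout. The reaction energy of this step is -31.0 kcal/mol at B3LYP-D3(BJ)/def2-SVP, -37.0 kcal/mol at B3LYP-D3(BJ)/def2-TZVP: the reaction energy shifts by -6.0 kcal/mol. Among the 345 steps counted for this class, the shift has its median at -6.1 kcal/mol; -6.6 kcal/mol to -5.5 kcal/mol holds eight of ten; this step is among those counted and lies inside that span. Given a further step of the class, the reaction energy at B3LYP-D3(BJ)/def2-TZVP is estimated as the one at B3LYP-D3(BJ)/def2-SVP less 6.1 kcal/mol, give or take 0.6 kcal/mol, that span's farthest reach from its median; such a margin covers the move from one level to the other and says nothing of the error left at the second. This step by the rule: -31.0 kcal/mol less 6.1 kcal/mol comes to -37.1 kcal/mol; at B3LYP-D3(BJ)/def2-TZVP the calculation gives -37.0 kcal/mol, a gap of 0.1 kcal/mol, inside the margin.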